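`COC(=O)C[N:9]=[N+:2]=[N-:7].C/[CH:5]=[CH:4]/C>>COC(=O)C[N:9]1[N:2]=[N:7][C@H:4](C)[C@H:5]1C`

`COC(=O)C[N:9]=[N+:2]=[N-:7].C/[CH:4]=[CH:5]/C=O>>COC(=O)C[N:9]1[N:2]=[N:7][C@H:4](C)[C@H:5]1C=O`

Read from left to right, both reactions drawn here are of one class: each is a 1,3-dipolar cycloaddition of an azide to an alkene.

The single change between the two structures sits on C5: the methyl member carries a methyl group there, and the formyl member carries a formyl group, a carbon holding one hydrogen and a double-bonded oxygen. The azide partner is the same in both, methyl azidoacetate: a methyl ester whose methylene carbon holds the three-nitrogen chain N9, N2, N7, drawn with a plus charge on N2 and a minus charge on N7. In the alkene partner, C4 and C5 are joined by a trans double bond, and C4 carries a methyl group in both members.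

Two new bonds have to be made: N9-C5 forms and N7-C4 forms. C5-C4 drops to a single bond, and N9-N2 drops to a single bond. No atom leaves, and no bond is drawn as breaking. The changed group stands directly on C5, an atom of the new N9-C5 bond, and one atom away from C4.

Each product is a five-membered ring of N9, N2, N7, C4 and C5, with a double bond between N2 and N7 and no formal charges. The ester chain stays on N9, the methyl group stays on C4, and C5 holds the group of its member.

Electronic energy and the gas phase apply to every barrier here; gaps of 1.0 kcal/mol or less are left uncalled; each structure is the one optimised at B3LYP-D3(BJ)/def2-SVP, whatever the level of its energy; the two barriers have the same kind of zero: the separated molecules. The methyl member's barrier stands at 22.9 kcal/mol and the formyl member's at 19.0 kcal/mol at M06-2X/def2-TZVP: the two lie 3.9 kcal/mol apart, and the formyl member has the lower barrier. At ωB97M-V/def2-TZVP one finds a barrier of 20.3 kcal/mol for the methyl member and of 16.9 kcal/mol for the formyl member: the formyl member has the lower barrier, by 3.4 kcal/mol. From M06-2X/def2-TZVP to ωB97M-V/def2-TZVP the methyl member's barrier moves by -2.6 kcal/mol and the formyl member's by -2.1 kcal/mol; the formyl member's barrier less the methyl member's makes a gap of -3.9 kcal/mol before the change and of -3.4 kcal/mol after, a move of 0.5 kcal/mol. Taking the counted pairs of the class together, 648 pairs of 640 reactions, by size, the median move is 2.3 kcal/mol for a barrier and 0.2 kcal/mol for a gap, and eight gaps of ten move by 0.4 kcal/mol or less; where the gap is called at M06-2X/def2-TZVP, in 374 pairs, the order holds at ωB97M-V/def2-TZVP in 353, turns in none and is too close to call in 21; the count takes in this pair too. With a further pair of the class in view, the gap at M06-2X/def2-TZVP carries over to ωB97M-V/def2-TZVP as it is, within 0.4 kcal/mol in eight cases of ten; against a gap's 0.2 kcal/mol, a barrier's own median move is 2.3 kcal/mol: twice as much or more; the 0.4 kcal/mol comes from the spread of the gaps' moves and says nothing of the error of either level. With 0.5 kcal/mol, the move of this pair's gap lies beyond the allowance of 0.4 kcal/mol; the formyl member has the lower barrier at M06-2X/def2-TZVP and at ωB97M-V/def2-TZVP alike: the order holds.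

How often such an estimate holds was counted on some computed cases of the class; for further cases it may hold less often.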